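For the reaction `Cl[C:5](=[CH2:1])[CH:7]=[O:6].C[C:9](c1ccccc1)=[CH2:4]>>C[C@@:9]1(c2ccccc2)[O:6][CH:7]=[C:5](Cl)[CH2:1][CH2:4]1`, which bonds change, how high is the barrier, and how far along the path does the transition state stand?

The forecaster reasoned that the chlorine on C5 and the carbonyl would pull density away from C1 and would make it the electrophilic end. As drawn, from left to right, this step is a hetero-Diels-Alder reaction of a heterodiene with an alkene. Partner A is `[CH2:1]=[C:5](Cl)[CH:7]=[O:6]`, which bears C1, C5, O6 and C7, and partner B is `[CH2:4]=[C:9](C)c1ccccc1`, which bears C4 and C9.

The drawn structures fix the bookkeeping. In partner A, C1 is the methylene end of a carbon-carbon double bond, C5 carries the chlorine, C7 is the aldehyde carbon and O6 is its oxygen. In partner B, C4 is the methylene end of the double bond and C9 carries the methyl group and the phenyl ring. Two new bonds form, C1-C4 and O6-C9, and they close a six-membered ring. In the product C5-C7 rises to a double bond, while C1-C5, C7-O6 and C4-C9 each drop to a single bond. The chlorine stays on C5, and the methyl group and the phenyl ring stay on C9.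

The forecaster reasoned that the phenyl and methyl groups on C9 would push density toward C4 and that they could stabilize positive charge at C9. It expected C4 to attack C1 first. A cation-like C9 and an enolate-like O6 should then close the ring. At the transition state C1-C4 should stand at a bonding distance, while O6-C9 should remain a long contact. The forecaster reasoned that the matched polarity of the partners would govern the electronic barrier. It reasoned that the entropic cost of bringing two molecules together would add to that electronic barrier in the free energy. The forecaster concluded that such a transition state would resemble the reactants more than the cyclic product, and that it would be early.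

For the energies, unless something else is named, barriers are counted from the separated molecules and given in free energy (low modes after Grimme, 1 M), in the gas phase, at PBE0-D3(BJ)/def2-SVP//B3LYP-D3(BJ)/def2-SVP. The transition state computed for this step is the endo one; the exo one lies lower in energy. Endo and exo go by the alkene's methyl group here, and not by its aryl group. Between the two ends of the step, the calculation finds a reaction energy that comes to -24.3 kcal/mol between the separate, relaxed molecules of the two sides, in free energy (low modes after Grimme, 1 M) at PBE0-D3(BJ)/def2-SVP//B3LYP-D3(BJ)/def2-SVP in the gas phase. For the climb itself, the computed value is a barrier that comes to 22.1 kcal/mol above the separated molecules, in free energy (low modes after Grimme, 1 M) at PBE0-D3(BJ)/def2-SVP//B3LYP-D3(BJ)/def2-SVP in the gas phase. The blind forecast of 26.5 kcal/mol for the barrier in free energy (low modes after Grimme, 1 M) above the separated molecules at PBE0-D3(BJ)/def2-SVP//B3LYP-D3(BJ)/def2-SVP in the gas phase was 4.4 kcal/mol too high.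

Between the frontier orbitals of the two partners, the gap from the HOMO of partner A to the LUMO of partner B at B3LYP-D3(BJ)/def2-SVP, 6.7 eV, is larger than the gap from the HOMO of partner B to the LUMO of partner A at B3LYP-D3(BJ)/def2-SVP, 3.9 eV. The saddle point has a single imaginary frequency of 469i cm-1. Its carbon-carbon contact shows a C1-C4 distance of 1.93 Å at the transition state. The forecast of 2.05 Å for C1-C4 was 0.12 Å too long, which counts as a hit. The oxygen end of the ring shows an O6-C9 distance of 2.67 Å. The forecast of 2.75 Å for O6-C9 was 0.08 Å too long, which counts as a hit. The finished ring has a C1-C4 distance of 1.53 Å at the product end of the path and an O6-C9 distance of 1.44 Å.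

How far have the bonds come? The bond orders are of Wiberg's kind, in the IAO basis and the charges are IAO charges, at B3LYP-D3(BJ)/def2-SVP. The two forming bonds show a C1-C4 bond order of 0.53 at the transition state and an O6-C9 bond order of 0.11. Within partner A the saddle point has a C5-C7 bond order of 1.23, a C1-C5 bond order of 1.37 and a C7-O6 bond order of 1.66. Within partner B it has a C4-C9 bond order of 1.40. C1-C4 has covered 52% of the way to its product bond order, and O6-C9 has covered 12% of the way to its product bond order. On average the two forming bonds stand at 32% of their change in bond order. The blind forecast that the transition state would be early holds: this is an early transition state. For steps of this kind the more reliable ωB97M-V/def2-TZVP puts the barrier about 9 kcal/mol higher than PBE0-D3(BJ)/def2-SVP does. For steps of this kind ωB97M-V/def2-TZVP puts the reaction energy about 8 kcal/mol higher than PBE0-D3(BJ)/def2-SVP does, which would make it about -16 kcal/mol in free energy for this step.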